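`C[Si](C)(C)[CH:3]=[N+:8]=[N-:7].FC(F)(F)[C:4]#[CH:6]`

A trimethylsilyl group sits on C3, the carbon end of the diazo unit in `C[Si](C)(C)[CH:3]=[N+:8]=[N-:7]`, and C3 also carries one hydrogen. N8 is bonded to that carbon, and N7 is the terminal nitrogen. In the partner `FC(F)(F)[C:4]#[CH:6]`, a trifluoromethyl group sits on the alkyne carbon C4, while the other alkyne carbon, C6, carries hydrogen. The step as drawn reads `C[Si](C)(C)[CH:3]=[N+:8]=[N-:7].FC(F)(F)[C:4]#[CH:6]>>C[Si](C)(C)[C@@H:3]1[N:8]=[N:7][CH:6]=[C:4]1C(F)(F)F`. The step drawn here, read from left to right, is a 1,3-dipolar cycloaddition of a diazo compound to an alkyne. Two bonds form, C3-C4 and N7-C6. The carbon with the trimethylsilyl group thus ends up joined to the carbon with the trifluoromethyl group, and the terminal nitrogen to the alkyne carbon with the hydrogen. C3-N8 drops to a single bond, and C4-C6, drawn triple on the left, is drawn double on the right. The product holds a ring of five atoms, and C3 in that ring is bound to four different neighbours.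

How high is the barrier of this step? Does one saddle point carry one number, or several? How far does the number move when the kind of energy changes, and how far when the same geometries are taken to other levels of theory?

Throughout, barriers are counted from the separated molecules; unless something else is named they are given in electronic energy, in the gas phase, at ωB97M-V/def2-TZVP//B3LYP-D3(BJ)/def2-SVP. On that footing the step faces an 11.0 kcal/mol barrier in electronic energy above the separated molecules at ωB97M-V/def2-TZVP//B3LYP-D3(BJ)/def2-SVP in the gas phase.

Now the kind of energy, one term at a time. Zero-point energy is the vibrational energy that a molecule retains even in its lowest vibrational level. With that term the step has a 12.0 kcal/mol barrier in electronic energy with zero-point energy above the separated molecules at ωB97M-V/def2-TZVP//B3LYP-D3(BJ)/def2-SVP in the gas phase. Enthalpy comes next, with an 11.5 kcal/mol barrier in enthalpy above the separated molecules at ωB97M-V/def2-TZVP//B3LYP-D3(BJ)/def2-SVP in the gas phase. For free energy, the calculation arrives at a 25.0 kcal/mol barrier in free energy (harmonic, 1 atm) above the separated molecules at ωB97M-V/def2-TZVP//B3LYP-D3(BJ)/def2-SVP in the gas phase. The treatment of the low modes is another choice, and it leads to a 25.5 kcal/mol barrier in free energy (low modes after Grimme, 1 atm) above the separated molecules at ωB97M-V/def2-TZVP//B3LYP-D3(BJ)/def2-SVP in the gas phase. Changing the standard state gives a 23.1 kcal/mol barrier in free energy (harmonic, 1 M) above the separated molecules at ωB97M-V/def2-TZVP//B3LYP-D3(BJ)/def2-SVP in the gas phase and a 23.6 kcal/mol barrier in free energy (low modes after Grimme, 1 M) above the separated molecules at ωB97M-V/def2-TZVP//B3LYP-D3(BJ)/def2-SVP in the gas phase.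

The geometries can also stay fixed while the energy is taken again with other methods. On the geometries optimised at B3LYP-D3(BJ)/def2-SVP, the saddle point's and those of the minima on both sides, the barrier in electronic energy above the separated molecules in the gas phase comes to 5.3 kcal/mol at B3LYP-D3(BJ)/def2-SVP, 10.1 kcal/mol at B3LYP-D3(BJ)/def2-TZVP, 7.3 kcal/mol at M06-2X/6-31G(d) and 11.0 kcal/mol at ωB97M-V/def2-TZVP. Against the geometry's own level, going from B3LYP-D3(BJ)/def2-SVP to B3LYP-D3(BJ)/def2-TZVP//B3LYP-D3(BJ)/def2-SVP, in electronic energy in the gas phase, raises the barrier, counted from the separated molecules, by 4.8 kcal/mol. Likewise, going from B3LYP-D3(BJ)/def2-SVP to M06-2X/6-31G(d)//B3LYP-D3(BJ)/def2-SVP, in electronic energy in the gas phase, raises the barrier, counted from the separated molecules, by 2.0 kcal/mol.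

There remains the question of where the step leads. The path has a reaction energy in electronic energy between the minima at the two ends of the path at B3LYP-D3(BJ)/def2-SVP in the gas phase that comes to -55.6 kcal/mol. The step has a reaction energy in electronic energy between the minima at the two ends of the path at ωB97M-V/def2-TZVP//B3LYP-D3(BJ)/def2-SVP in the gas phase that comes to -58.7 kcal/mol.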